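What sits around the reacting atoms? In `C1CC1[S@:5]([S:7][CH3:2])=[O:6]` a cyclopropyl group stands on S5, O6 is doubly bonded to S5, and S7 links S5 to the methyl carbon C2, which bears H2.

Which bonds have to change? The step as drawn is `C1CC1[S@:5]([S:7][CH3:2])=[O:6]>>[CH2:2]=[S:7].C1CC1[S:5][OH:6]`. H2-O6 forms, H2-C2 breaks and S7-S5 breaks. C2-S7 rises to a double bond, and S5-O6 drops to a single bond. The step drawn here, read from left to right, is a syn elimination of a thiosulfinate over five centres, giving a thiocarbonyl compound and a sulfenic acid.

How high should the climb be? The forecaster reasoned that the methyl hydrogen was not activated, though in fact the neighbouring sulfur activates it somewhat, and that its transfer would be costly. It also reasoned that the sulfur-sulfur bond was weak and that the polarised sulfinyl group should make O6 a fair acceptor of H2. The cyclic arrangement would then be affordable.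

Should the step pay for itself? The forecaster judged that a strong carbon-hydrogen bond and a sulfur-sulfur bond were traded for an oxygen-hydrogen bond and a weak carbon-sulfur pi bond. The step should end uphill.

So what does the saddle point cost? Unless something else is named, barriers are counted from the reactant at its lowest located minimum and given in electronic energy, in the gas phase, at ωB97M-V/def2-TZVP//B3LYP-D3(BJ)/def2-SVP. The calculation gives the step a barrier of 30.4 kcal/mol above the reactant at its lowest located minimum, in electronic energy at ωB97M-V/def2-TZVP//B3LYP-D3(BJ)/def2-SVP in the gas phase. The blind forecast of 30.0 kcal/mol for the barrier in electronic energy above the reactant at its lowest located minimum at ωB97M-V/def2-TZVP//B3LYP-D3(BJ)/def2-SVP in the gas phase came out 0.4 kcal/mol too low, which counts as a hit.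

How does that number read at other levels on the same geometries? With the saddle point and the minima on both sides kept as optimised at B3LYP-D3(BJ)/def2-SVP, the barrier in electronic energy above the reactant at its lowest located minimum in the gas phase comes to 19.1 kcal/mol at B3LYP-D3(BJ)/def2-SVP, 23.8 kcal/mol at B3LYP/6-31G(d), 27.2 kcal/mol at B3LYP-D3(BJ)/def2-TZVP, 28.2 kcal/mol at M06-2X/def2-TZVP and 30.4 kcal/mol at ωB97M-V/def2-TZVP. Going from B3LYP-D3(BJ)/def2-SVP to B3LYP/6-31G(d)//B3LYP-D3(BJ)/def2-SVP, in electronic energy in the gas phase, raises the barrier, counted from the reactant at its lowest located minimum, by 4.7 kcal/mol. The next comparison keeps the functional and changes the basis set. Going from B3LYP-D3(BJ)/def2-SVP to B3LYP-D3(BJ)/def2-TZVP//B3LYP-D3(BJ)/def2-SVP, in electronic energy in the gas phase, raises the barrier, counted from the reactant at its lowest located minimum, by 8.1 kcal/mol. The third changes the functional too. Going from B3LYP-D3(BJ)/def2-SVP to M06-2X/def2-TZVP//B3LYP-D3(BJ)/def2-SVP, in electronic energy in the gas phase, raises the barrier, counted from the reactant at its lowest located minimum, by 9.1 kcal/mol.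

Does a surrounding medium move the barrier? The barrier, counted from the reactant at its lowest located minimum, moves by 0.9 kcal/mol on the way from the gas phase into a conductor-like polarizable continuum model of acetonitrile, at B3LYP-D3(BJ)/def2-SVP, in electronic energy: the two values count as about the same. The barrier, counted from the reactant at its lowest located minimum, moves by 0.4 kcal/mol on the way from the gas phase into the SMD (solvation model based on density) continuum model of acetonitrile, at B3LYP-D3(BJ)/def2-SVP, in electronic energy: the two values count as about the same. The other solvent gets the same two treatments. The barrier, counted from the reactant at its lowest located minimum, moves by 0.5 kcal/mol on the way from the gas phase into a conductor-like polarizable continuum model of toluene, at B3LYP-D3(BJ)/def2-SVP, in electronic energy: the two values count as about the same. The barrier, counted from the reactant at its lowest located minimum, moves by 0.1 kcal/mol on the way from the gas phase into the SMD (solvation model based on density) continuum model of toluene, at B3LYP-D3(BJ)/def2-SVP, in electronic energy: the two values count as about the same.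

Where does the step lead? The path has a 15.6 kcal/mol reaction energy between the minima at the two ends of the path, in electronic energy at B3LYP-D3(BJ)/def2-SVP in the gas phase. The same path has a 25.8 kcal/mol reaction energy between the minima at the two ends of the path, in electronic energy at ωB97M-V/def2-TZVP//B3LYP-D3(BJ)/def2-SVP in the gas phase. The step has a 26.3 kcal/mol reaction energy between the separate, relaxed molecules of the two sides, in electronic energy at ωB97M-V/def2-TZVP//B3LYP-D3(BJ)/def2-SVP in the gas phase. The blind forecast of 14.0 kcal/mol for the reaction energy in electronic energy between the separate, relaxed molecules of the two sides at ωB97M-V/def2-TZVP//B3LYP-D3(BJ)/def2-SVP in the gas phase came out 12.3 kcal/mol too low.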